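Look first at the groups on the reacting atoms of this step, as you see them drawn: `C[N-:2][N+:9]#[C:7]C(F)(F)F.N#C[C:8](C#N)=[CH2:3]>>C[N:2]1[N:9]=[C:7](C(F)(F)F)[C:8](C#N)(C#N)[CH2:3]1`. The step drawn here, read from left to right, is a 1,3-dipolar cycloaddition of a nitrile imine to an alkene.

Start on the left, with `C[N-:2][N+:9]#[C:7]C(F)(F)F`. What does it carry at its two ends? C7 bears a trifluoromethyl group, and N2 bears a methyl group. Between those ends stands N9. You can read the formal charges straight off the drawing: N2 carries the negative charge, N9 carries the positive charge, and C7-N9 is drawn as a triple bond.

Now turn to the partner, `[CH2:3]=[C:8](C#N)C#N`. Its reacting part is the carbon-carbon double bond C8-C3. C3 is a bare methylene end with two hydrogens. C8 bears two cyano groups and has no hydrogen at all.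

Which atoms meet? Follow the labels and you find two pairs: C7 meets C8, and N2 meets C3. Two bonds form, C7-C8 and N2-C3. C7-N9 drops to a double bond, and C8-C3 drops to a single bond. At the saddle point, N2, N9, C7, C8 and C3 form a ring of five atoms.

What is new in `C[N:2]1[CH2:3][C:8](C#N)(C#N)[C:7](C(F)(F)F)=[N:9]1`? You now have a neutral ring made of those same atoms. In it, C7 bears the trifluoromethyl group and C8 bears both cyano groups. C3 is a ring methylene bonded to N2, and N2 bears its methyl group and no charge.

Geometries from B3LYP-D3(BJ)/def2-SVP; on them electronic energies in the gas phase, barriers from the complex of the two partners. From the separated molecules this step's barrier at B3LYP/def2-SVP reads 6.5 kcal/mol; they first bind to a complex 0.9 kcal/mol below them, and from that complex the barriers here are counted. One caution: in a basis of this size each partner borrows the other's basis functions once the two are close, which lowers the complex and the transition state by a few kcal/mol against the separated molecules (basis-set superposition). -2.3 kcal/mol: by so much this step's barrier moves from B3LYP/def2-SVP, 7.4 kcal/mol, to B3LYP-D3(BJ)/def2-SVP, 5.1 kcal/mol. Over 285 steps of the class, computed alike, that change has a median of -2.2 kcal/mol; its middle eight tenths run from -3.2 kcal/mol to -1.2 kcal/mol: this step lies inside that span. A next step of this class computed alike: its barrier at B3LYP/def2-SVP plus the class's median, give or take 1.0 kcal/mol, is what to expect at B3LYP-D3(BJ)/def2-SVP: it held in eight of ten or more of these steps. For this step the sum is 5.2 kcal/mol and the barrier at B3LYP-D3(BJ)/def2-SVP 5.1 kcal/mol: 0.1 kcal/mol apart, within the allowance; taken as it is, the barrier at B3LYP/def2-SVP misses that at B3LYP-D3(BJ)/def2-SVP by 2.3 kcal/mol; this step is itself among the 285 steps counted.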